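`C[N:6]([CH:5]=[O:2])[SiH:1](C)C>>C/[N:6]=[CH:5]/[O:2][SiH:1](C)C`

`COC[C:5](=[O:2])[N:6](C)[SiH:1](C)C>>COC/[C:5]([O:2][SiH:1](C)C)=[N:6]\C`

The two reactions shown share their class: either one, taken from left to right as drawn, is a 1,3-shift of a silyl group from nitrogen to oxygen.

One group is swapped between the two structures: the hydrogen on C5 in the hydrogen member is a methoxymethyl group in the methoxymethyl member. Start with the left-hand side of the hydrogen member. It is one molecule, where N6 carries a methyl group, a dimethylsilyl group through Si1, and C5; C5 is double-bonded to O2. The right-hand side is also one molecule, an isomer of the left-hand one: the dimethylsilyl group now stands on O2, O2 is singly bonded to C5, and C5 is double-bonded to N6. The methoxymethyl member has this same change of connections on both of its sides. For both members, Si1-O2 forms and is new on the right-hand side. Si1-N6 breaks and is gone there. C5-O2 drops to a single bond, and N6-C5 rises to a double bond. Now the position of the changed group. On each side it sits directly on C5, attached through its methylene carbon, and C5 is itself an atom whose bonds change, lying between O2 and N6. The ether oxygen of the group stands one atom further off, and its methyl carbon one beyond that.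

At neither level is a structure relaxed again: reactants and products stand as optimised at B3LYP-D3(BJ)/def2-SVP; the reaction energies compared are electronic ones, for the gas phase; lower means further towards the negative; at 1.0 kcal/mol or less apart, two reaction energies are too close to call; one definition serves both members: right-hand side less left-hand side, taken between the reactant and the product, each at its lowest located minimum.

At B3LYP/def2-SVP, 3.4 kcal/mol is computed as the reaction energy of the hydrogen member, 3.9 kcal/mol as that of the methoxymethyl member: too close to call, the difference being 0.5 kcal/mol.

For the reaction energy at B3LYP-D3(BJ)/def2-SVP the calculation returns 4.7 kcal/mol for the hydrogen member and 5.8 kcal/mol for the methoxymethyl member; the difference comes to 1.1 kcal/mol, and the lower value belongs to the hydrogen member.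

Subtracting the hydrogen member's reaction energy from the methoxymethyl member's gives the energy of a formal exchange: the methoxymethyl member's reaction forwards, the hydrogen member's backwards.

The step from B3LYP/def2-SVP to B3LYP-D3(BJ)/def2-SVP changes the reaction energy of the hydrogen member by +1.3 kcal/mol and that of the methoxymethyl member by +1.9 kcal/mol; with its sign, the difference is +0.5 kcal/mol before and +1.1 kcal/mol after the change, 0.6 kcal/mol apart.

The count for this class covers 244 pairs built from 171 reactions: a reaction energy shifts by 1.9 kcal/mol in the median, a difference by 0.2 kcal/mol (sizes only); eight in ten differences change by 0.5 kcal/mol at most; of 115 pairs with a lower member at B3LYP/def2-SVP, that member is still the lower at B3LYP-D3(BJ)/def2-SVP in 104, the other one in none, and the call is too close in 11; this pair is one of the pairs counted for the class.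

If a pair is a new one of this class, the difference at B3LYP/def2-SVP serves as the estimate at B3LYP-D3(BJ)/def2-SVP, to within 0.5 kcal/mol eight times out of ten; in 104 of the 115 ranked pairs the lower member stays the same; single reaction energies are shifted at least twice as much, 1.9 kcal/mol against 0.2 kcal/mol in the median; agreement between the two settings is counted; the accuracy of either level is a separate matter.

The rule, applied to this pair, misses by 0.6 kcal/mol, outside the 0.5 kcal/mol allowed; no ranking can be given at B3LYP/def2-SVP; at B3LYP-D3(BJ)/def2-SVP the hydrogen member is the lower.

How often such an estimate holds was counted on some computed cases of the class; for further cases it may hold less often.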